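How high is the barrier between the palladium complexes of this step, and how far apart do they lie in energy? The drawing comes first: `[Pd+:4]<-1(<-[N:5](=C(C)\C(=[N:2]1\c1c(C)cccc1C)C)/c1c(C)cccc1C)[CH2:3][CH2:6]c1cncc(c1N1CCC2(CC1)CCNC2=O)-c1ccoc1>>[PdH+:4]<-1<-2(<-[N:5](=C(C)\C(=[N:2]2\c2c(C)cccc2C)C)/c2c(C)cccc2C)<-[CH2:3]=[CH:6]1c1cncc(c1N1CCC2(CC1)C(=O)NCC2)-c1ccoc1` The step is a beta-hydride elimination at cationic palladium. An arrow in the drawing marks a ligand atom that lends electrons to the metal, and neighbouring carbons with arrows are held side-on as one unit. The source of both geometries and energies is a neural network potential, OrbMol v2. Reading the left side outward from the metal, in the starting complex Pd4 carries a diaryl diimine. Each of N2 and N5 carries a phenyl ring with methyl groups on both carbons flanking the point of attachment. The remaining ligand is a chain of C3 and C6, with C3 bonded to Pd4 and C6 bearing H6 and a pyridine ring. That ring holds a piperidine, attached through its nitrogen on the neighbouring ring carbon, and a furan one carbon further along; the piperidine shares its far carbon, as a spiro centre, with a lactam ring. By the drawing, Pd4-H6 forms, and C6-H6 breaks; C6 joins Pd4 as part of the bound alkene. The drawing keeps some matters open. What already touches the metal at the start? Though it is not drawn, at the start H6 and C6 are already held by Pd4, an agostic contact. What stands opposite what around the metal? At the start C3 stands across Pd4 from N5, at the end the former H6 from N2, and no rearranged form was examined. What charge does the complex carry? The system carries a single positive charge, with no counterion.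

The three points now give the shape, beginning with the bonds that trade the hydrogen. In the starting form C6-H6 is 1.22 Å, at the top of the barrier 1.65 Å, and Pd4-H6 moves from 1.55 Å at the top of the barrier to 1.51 Å in the final form. In the starting form Pd4-C6 is 2.27 Å, at the top of the barrier 2.21 Å. In the starting form Pd4-C3 is 1.98 Å, at the top of the barrier 2.08 Å, in the final form 2.21 Å, while at the top of the barrier C3-C6 measures 1.41 Å; it is 1.47 Å in the starting form and 1.37 Å in the final form. The metal's other contacts follow. Pd4-N2 passes from 2.06 Å through 2.13 Å at the top of the barrier to 2.20 Å, and in the starting form Pd4-N5 is 2.18 Å, at the top of the barrier 2.11 Å, in the final form 2.07 Å. The angle C3-Pd4-N2 is 102° in the starting form, 102° at the top of the barrier and 97° in the final form.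

OrbMol v2 approximates ωB97M-V/def2-TZVPD; a small network taught at that level on similar steps corrected its electronic energies. This brings the discussion back to its opening question. The measure is gas-phase electronic energy, from the first minimum. The path from the start crosses a barrier of 2.4 kcal/mol. The path began from one starting conformer. The end lies at 0.5 kcal/mol against the start, which counts as level. Read together, in one direction, forward or back, the barrier lies near the method's error. Zero-point energy is missing from the electronic energies, and a hydrogen moves in this step. The remaining steps of the cycle were left out.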